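Student: When this open-chain species closes to a three-membered ring, what happens between the start and the finish, and where does the top of the hill lie?

Let us begin at the reactant end, with every bond still as drawn. The reactant is `[H]/[N:3]=[N+:8](\C(=C)CC)[CH2-:4]`. Its centre is N8, which carries a formal positive charge and three neighbours: the methylene carbon C4 with its formal negative charge, the nitrogen N3 with its one hydrogen, and the butenyl group, attached through the carbon that bears the terminal double bond and the ethyl chain. C4 and N3 are both bonded to N8 and have no bond to each other. The product is `C=C(CC)[N:8]1[NH:3][CH2:4]1`. There N8, N3 and C4 make a ring of three atoms, the formal charges are gone, and the butenyl group hangs on N8 exactly as it did at the start.

So the drawn change is compact. C4-N3 forms, and N8-N3 drops to a single bond. The reacting atoms at the transition state are these same three, arranged as a ring.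

That leaves several things open. How high is the climb? Where on the way does the transition state lie? Does the closure run in one go, or does it pause somewhere? And how long is C4-N3 at the points we can look at?

Two conventions are needed to read what comes. On the bonds, bond orders are Wiberg bond orders in the IAO basis. On the energies, energies are given in electronic energy at B3LYP-D3(BJ)/def2-SVP in the gas phase, unless something else is named, and a barrier is counted from the minimum at the reactant end of the path.

Now walk along the path and keep your eye on the gap between C4 and N3, the only pair of atoms that has to find each other. On the way up, the calculation gives a point to stop at: 27% into the stretch of the path in which the bonds change, the electronic energy at B3LYP-D3(BJ)/def2-SVP in the gas phase stands at 33.6 kcal/mol above the minimum at the reactant end of the path; C4-N3 is 2.01 Å long (bond order 0.61).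

Where is the summit relative to that point? According to the calculation, the transition state comes at 33% of the stretch of the path in which the bonds change, and judged by how far the bond changes have come, the transition state is central. The height there comes out as a 34.1 kcal/mol barrier in electronic energy above the minimum at the reactant end of the path at B3LYP-D3(BJ)/def2-SVP in the gas phase. A second treatment of the same geometries gives a 35.3 kcal/mol barrier in electronic energy above the minimum at the reactant end of the path at ωB97M-V/def2-TZVP//B3LYP-D3(BJ)/def2-SVP in the gas phase.

You also asked, in effect, whether anything interrupts the closure. For that the calculation finds that the path has a single stage.

What remains is the far side of the hill. Look once again at the same pair of atoms, now as two corners of the ring, and at the energy that goes with them. Close to the product end the calculation gives this: 98% into the stretch of the path in which the bonds change, the electronic energy at B3LYP-D3(BJ)/def2-SVP in the gas phase stands at 3.4 kcal/mol above the minimum at the reactant end of the path; C4-N3 is 1.55 Å long (bond order 0.96).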